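`[CH:6]#[N+:8][NH-:5].C/[CH:7]=[N:2]/c1ccc(Cl)cc1`

Start with the ring of five atoms in which the bonds change, C6, N8, N5, C7 and N2, as the reaction draws them: `[CH:6]#[N+:8][NH-:5].C/[CH:7]=[N:2]/c1ccc(Cl)cc1>>C[C@@H:7]1[NH:5][N:8]=[CH:6][N:2]1c1ccc(Cl)cc1`. The step drawn here, read from left to right, is a 1,3-dipolar cycloaddition of a nitrile imine to an imine. What do you have on the left? Two molecules. The nitrile imine `[CH:6]#[N+:8][NH-:5]` is a chain of three atoms, C6, N8 and N5, drawn with a triple bond C6-N8, a formal plus charge on N8 and a formal minus charge on N5. The imine `C/[CH:7]=[N:2]/c1ccc(Cl)cc1` brings C7 and N2, joined by a double bond. What sits at these two atoms? C7 carries a methyl group, and N2 carries a benzene ring with chlorine para to N2; you see the two groups drawn trans across the double bond. And on the right? One molecule, `C[C@@H:7]1[NH:5][N:8]=[CH:6][N:2]1c1ccc(Cl)cc1`, a five-membered ring of three nitrogens and two carbons, with no formal charge on any atom. Which bonds are new? C6-N2 forms, joining the carbon end of the nitrile imine to the imine nitrogen, and N5-C7 forms, joining the nitrogen end to the imine carbon. Which bonds are gone? No bond is lost outright: C6-N8, triple on the left, is a double bond on the right, and N2-C7 drops to a single bond. C7 is a stereocentre in the product, drawn as one enantiomer. Everything here is at B3LYP-D3(BJ)/def2-SVP in the gas phase, the geometries and harmonic frequencies too; both reaction energies are differences between the separate, relaxed molecules of the two sides, product side less reactant side; throughout this class two molecules become one; each species counts as an ideal gas at 1 atm, 298.15 K. For this step the calculation gives a reaction energy of -59.3 kcal/mol in electronic energy and of -40.4 kcal/mol in free energy: its correction is +18.9 kcal/mol. Two molecules end as one, so free motion has turned into vibration: the entropy term alone comes to +14.1 kcal/mol; beside the entropy term stands +4.8 kcal/mol of zero-point energy and thermal enthalpy. Taking every class together, over 22,021 computed steps in which two molecules become one, none larger than 28 non-hydrogen atoms, the corrections have their median at +18.1 kcal/mol; +16.1 kcal/mol to +19.7 kcal/mol holds four in five; a step of an unknown class can go by this: add 18.1 kcal/mol to its electronic reaction energy, give or take 2.0 kcal/mol. That count is mostly of cycloadditions, though, and a whole class of any kind can lie outside its margin, often at about 15 kcal/mol. +19.2 kcal/mol is the median correction of 49 counted steps of this one class; four in five of them lie from +18.1 kcal/mol to +20.5 kcal/mol; this step's own correction lies inside that range. With the class known, add 19.2 kcal/mol to a further step's electronic reaction energy to get the one in free energy, with a margin of 1.3 kcal/mol, that range's farthest reach from its median; the margins told here describe the correction's spread, not the reaction energy's accuracy. This step by the coarser rule: -41.2 kcal/mol, against -40.4 kcal/mol from the calculation, a gap of 0.8 kcal/mol, inside that rule's margin of 2.0 kcal/mol. The class's rule, worked likewise: -59.3 kcal/mol plus 19.2 kcal/mol gives -40.1 kcal/mol, 0.3 kcal/mol from the computed -40.4 kcal/mol, inside the class's margin of 1.3 kcal/mol; here the class's rule comes nearer.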